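`C/[N+:9]([CH2-:4])=[CH:1]/C#N.[CH:5]#[CH:3]`

Two bonds have to be made: C1-C5 forms and C4-C3 forms. No bond of either partner is broken outright. The partners are `C/[N+:9]([CH2-:4])=[CH:1]/C#N` and `[CH:5]#[CH:3]`, and what comes out is `C[N:9]1[CH2:4][CH:3]=[CH:5][C@H:1]1C#N`.

What do the drawings show of the atoms involved? In the first partner N9 carries a formal positive charge and is joined to three carbon atoms: a methyl group, the methylene end C4 with its formal negative charge, and C1. C1 bears one hydrogen and the cyano group. The second partner is nothing but C5 and C3, each with one hydrogen, joined by a triple bond.

What becomes of them in the product? C1 is joined to C5 and C4 to C3, so a ring closes through N9, C4, C3, C5 and C1, five atoms as drawn. C5-C3 drops to a double bond in that ring, and N9-C1 drops to a single bond. The formal charges on N9 and C4 are gone, and C1 has become a stereocentre that keeps its cyano group.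

Several things remain open. How long are C1-C5 and C4-C3 at the start of the stretch in which the bonds change, and what has been paid in energy there? Where on that stretch does the transition state lie, and how high is it? Does the path pass through a resting place between the ends? How far has each of the two contacts come once the energy has gone below that of the starting complex?

Two conventions are needed for what comes next. On energies, unless something else is named, an energy here is an electronic energy at B3LYP-D3(BJ)/def2-SVP in the gas phase, and a barrier is counted from the complex of the two partners. On the bonds, bond orders are Wiberg bond orders in the IAO basis and charges are IAO charges.

Look at the reactant end, at the two gaps between the carbon ends of the first partner and the two carbon atoms of the second. In the calculation, at 2% of the stretch of the path in which the bonds change the electronic energy at B3LYP-D3(BJ)/def2-SVP in the gas phase is 2.3 kcal/mol above the complex of the two partners, with C1-C5 at 2.79 Å (bond order 0.07), C4-C3 at 2.69 Å (0.08).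

Where is the top of the path? As computed, the transition state comes at 28% of the stretch of the path in which the bonds change. Judged by how far the bond changes have come, the transition state is early.

How high is that top? The climb along this path comes out as a 5.4 kcal/mol barrier in electronic energy above the complex of the two partners at B3LYP-D3(BJ)/def2-SVP in the gas phase. A second treatment of the same geometries has a 6.8 kcal/mol barrier in electronic energy above the complex of the two partners at ωB97M-V/def2-TZVP//B3LYP-D3(BJ)/def2-SVP in the gas phase.

Is there a stop on the way to the ring? On this question the path has a single stage.

At which place does each new bond reach the middle of its change? For one of them, C1-C5 is half changed at 52% of the stretch of the path in which the bonds change. For the other, C4-C3 is half changed at 45% of that stretch.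

What remains is the product side of the path. The things to watch there are again the two lengths, the bond orders that go with them, and the energy counted from the complex. On that side, at 74% of the stretch of the path in which the bonds change the electronic energy at B3LYP-D3(BJ)/def2-SVP in the gas phase is 31.0 kcal/mol below the complex of the two partners, with C1-C5 at 2.01 Å (bond order 0.73), C4-C3 at 1.73 Å (0.89).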